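The fluoro member is `C[C:7]1=[C:8](F)[CH2:4][C:5](=O)[O:9][CH2:3]1>>C[C:7]([C:8](F)=[CH2:4])=[CH2:3].O=[C:5]=[O:9]`, and the 3-furyl member is `C[C:7]1=[C:8](c2ccoc2)[CH2:4][C:5](=O)[O:9][CH2:3]1>>C[C:7]([C:8](c1ccoc1)=[CH2:4])=[CH2:3].O=[C:5]=[O:9]`. The two reactions shown share their class: either one, taken from left to right as drawn, is a retro-hetero-Diels-Alder loss of carbon dioxide from a 3,6-dihydro-2-pyranone to a diene.

The two members differ in one group: a fluorine atom in the fluoro member, a 3-furyl ring in the 3-furyl member. The left-hand side of each reaction holds one molecule, a six-membered ring of C3, O9, C5, C4, C8 and C7, with a carbonyl oxygen on C5, a methyl group on C7 and a double bond between C7 and C8. The right-hand side holds two molecules: carbon dioxide and an open-chain diene with C3 and C4 as its methylene ends. In both reactions C4-C5 breaks and C3-O9 breaks, which opens the ring. C4-C8 rises to a double bond, and C7-C3 rises to a double bond. C8-C7 drops to a single bond, the central bond of the diene. O9-C5 rises to a double bond in the carbon dioxide, whose carbon is C5. The changed group stands on C8 on both sides: on a ring carbon of the double bond at the left, on an inner diene carbon at the right. C8 is itself an atom whose bonds change, in C4-C8 and C8-C7. It is next to C4, one end of the broken C4-C5, and C7 stands between it and C3, one end of the broken C3-O9.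

At neither level is a structure relaxed again: reactants and products stand as optimised at B3LYP-D3(BJ)/def2-SVP; gas phase and electronic energy are common to the four reaction energies; two reaction energies within 1.0 kcal/mol of each other are too close to call; otherwise the more negative one is named as the lower; one definition serves both members: right-hand side less left-hand side, taken between the separate, relaxed molecules of the two sides. Taken at M06-2X/def2-TZVP, the reaction energy is 0.7 kcal/mol in the fluoro member's case and 4.2 kcal/mol in the 3-furyl member's; the two differ by 3.5 kcal/mol, with the fluoro member the lower. At ωB97M-V/def2-TZVP, 0.7 kcal/mol is computed as the reaction energy of the fluoro member, 3.8 kcal/mol as that of the 3-furyl member; the difference comes to 3.1 kcal/mol, and the lower value belongs to the fluoro member. On paper, the 3-furyl member's reaction forwards and the fluoro member's backwards add up to an exchange, whose energy is the 3-furyl member's reaction energy less the fluoro member's. Between M06-2X/def2-TZVP and ωB97M-V/def2-TZVP the shifts in reaction energy are 0.0 kcal/mol for the fluoro member, -0.4 kcal/mol for the 3-furyl member; the difference was +3.5 kcal/mol and becomes +3.1 kcal/mol: a change of 0.4 kcal/mol. Within the class (387 counted pairs from 306 reactions), signs aside, the median is 0.3 kcal/mol for a reaction energy's shift and 0.3 kcal/mol for a difference's change, and 0.6 kcal/mol bounds the change in eight pairs out of ten; ranking is possible at M06-2X/def2-TZVP for 272 pairs: at ωB97M-V/def2-TZVP the ranking comes out the same in 255, opposite in none, too close to call in 17; this pair was itself counted. In the case of one more pair from this class, the difference at M06-2X/def2-TZVP is kept as the estimate at ωB97M-V/def2-TZVP, with 0.6 kcal/mol either way covering eight cases out of ten; in 255 of the 272 ranked pairs the lower member stays the same; here the difference is no steadier than a single reaction energy, whose median shift is 0.3 kcal/mol against 0.3 kcal/mol; whether either level is right in itself, these counts do not say. Held against that rule, this pair's difference changes by 0.4 kcal/mol, within the rule's 0.6 kcal/mol; and the fluoro member keeps the lower reaction energy from M06-2X/def2-TZVP to ωB97M-V/def2-TZVP.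

How often such an estimate holds was counted on some computed cases of the class; for further cases it may hold less often.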